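`Fc1cccc([C:5]2=[C:1](C(F)(F)F)[C@@H:3]3CC[C@H:8]2[C:9]3=[O:2])c1>>[O+:2]#[C-:9].Fc1cccc([C:5]2=[CH:8]CC[CH:3]=[C:1]2C(F)(F)F)c1`

`FC(F)(F)[C:1]1=[C:5](Oc2ccccc2)[C@@H:8]2CC[C@H:3]1[C:9]2=[O:2]>>[O+:2]#[C-:9].FC(F)(F)[C:1]1=[CH:3]CC[CH:8]=[C:5]1Oc1ccccc1`

The pair shown is made of two reactions of a single class: from left to right as drawn, a cheletropic loss of carbon monoxide from a cyclic ketone to a diene each time.

One group separates the two reactions: the 3-fluorophenyl member has a 3-fluorophenyl group on C5, bonded through a ring carbon, and the phenoxy member has a phenoxy group there, bonded through its oxygen atom. On the left-hand side of each reaction stands one molecule, a bridged bicyclic ketone. Its carbonyl carbon, C9, forms the bridge: it is bonded to C3 and to C8, and it carries O2. On the right-hand side stand two molecules, carbon monoxide and a cyclohexadiene. The changes between the two sides are the same in both members. C8-C9 and C3-C9 break, and C9 and O2 make up the carbon monoxide. No new bond joins two atoms that were unbonded on the left. C8-C5 and C1-C3, single bonds on the left, each rise to a double bond. C5-C1, a double bond on the left, drops to a single bond. C9-O2, a double bond on the left, is a triple bond on the right. On the left-hand side the changed group sits on C5, an atom whose bonds change, and C5 stands next to C8, one end of a breaking bond. On the right-hand side the group stands on the same atom, an inner carbon of the diene.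

For both members the reaction energy is taken between the separate, relaxed molecules of the two sides, right-hand side less left-hand side; only the medium changes; the reaction energies stay electronic and at B3LYP-D3(BJ)/def2-SVP; reaction energies are ranked with their signs, the more negative being the lower, and not ranked at 1.0 kcal/mol or less apart; the four numbers rest on the structures optimised in the gas phase. For the reaction energy in the gas phase the calculation returns 12.6 kcal/mol for the 3-fluorophenyl member and 10.4 kcal/mol for the phenoxy member, so that the phenoxy member lies 2.2 kcal/mol lower. In a conductor-like polarizable continuum model of acetonitrile the reaction energy of the 3-fluorophenyl member is 14.1 kcal/mol and that of the phenoxy member 11.7 kcal/mol; the difference comes to 2.4 kcal/mol, and the lower value belongs to the phenoxy member. The difference, the phenoxy member's reaction energy less the 3-fluorophenyl member's, is itself a reaction energy: that of a formal exchange, the phenoxy member's reaction run forwards and the 3-fluorophenyl member's run backwards. As the medium changes, the 3-fluorophenyl member's reaction energy shifts by +1.5 kcal/mol, the phenoxy member's by +1.3 kcal/mol; that takes the difference from -2.2 kcal/mol to -2.4 kcal/mol: a change of 0.2 kcal/mol. Within the class (320 counted pairs from 264 reactions), a pair's difference changes by a median of 0.4 kcal/mol, against 2.3 kcal/mol for a reaction energy alone, both as sizes; in eight pairs out of ten the change is 0.9 kcal/mol or less; ranking is possible in the gas phase for 192 pairs: in the conductor-like model of acetonitrile the ranking comes out the same in 175, opposite in none, too close to call in 17; this pair is part of that count. If the pair is a new one of this class, the difference in the conductor-like model of acetonitrile can be put equal to the one in the gas phase, a rule that is off by 0.9 kcal/mol or less eight times out of ten; the lower member stays the lower in 175 of 192 pairs that can be ranked; for a single reaction energy the median shift is 2.3 kcal/mol, two times the difference's 0.4 kcal/mol or more; the counts compare one setting with the other and give no verdict on the continuum model. The rule, applied to this pair, misses by 0.2 kcal/mol, within the 0.9 kcal/mol allowed; the ranking is the same both times: the phenoxy member lies lower in the gas phase and in the conductor-like model of acetonitrile.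

How often such an estimate holds was counted on some computed cases of the class; for further cases it may hold less often.

The gas-phase reaction energies are better taken from ωB97M-V/def2-TZVP, which on the same geometries gives +8.1 kcal/mol for the 3-fluorophenyl member and +6.1 kcal/mol for the phenoxy member.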